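`CC[C:2]#[N+:5][O-:8].O=C1C=C(Br)C(=O)[CH:10]=[CH:6]1`
`CC[C:2]#[N+:5][O-:8].O=C1C=CC(=O)[CH:3]=[C:1]1Br`

How many ways can `CC[C:2]#[N+:5][O-:8]` and `O=C1C=CC(=O)C(Br)=C1` join, and how high is the barrier on each way?

The bonds change in a ring of five atoms: the chain C2, N5, O8 of the ethyl-bearing molecule and two neighbouring carbons of the bromine-bearing ring. C2 and O8 are the ends of that chain, and each takes one of the two ring carbons as a new partner, so two bonds form and a new five-membered ring closes. C2-N5, drawn triple in the reactant, is drawn double in the product.

Now look at the six-membered ring. It holds two carbon-carbon double bonds, and the bromine sits on one of them. Either double bond can take the chain, and the chain can lie on it in two orientations, so there are four paths. Let me name the atoms. On the double bond that carries no bromine, C6 and C10 each bear a hydrogen, and C10 is bound to the carbonyl carbon next to the bromine-bearing carbon. On the other double bond, C1 bears the bromine and C3 bears a hydrogen.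

On path 2, C2-C10 and O8-C6 form, and C10-C6 drops to a single bond, giving `CC[C:2]1=[N:5][O:8][C@H:6]2C(=O)C=C(Br)C(=O)[C@@H:10]12`. On path 4, C2-C3 and O8-C1 form, and C3-C1 drops to a single bond. The oxygen ends up on the bromine-bearing carbon in `CC[C:2]1=[N:5][O:8][C@:1]2(Br)C(=O)C=CC(=O)[C@H:3]12`. Path 1 uses the double bond of path 2 with the partners swapped: C2-C6 and O8-C10 form, giving `CC[C:2]1=[N:5][O:8][C@H:10]2C(=O)C(Br)=CC(=O)[C@@H:6]12`. Path 3 does the same with the double bond of path 4: C2-C1 and O8-C3 form, and the bromine-bearing carbon is bound to C2 in `CCC1=NO[C@@H]2C(=O)C=CC(=O)[C@]12Br`.

So what is open? How do the four transition states differ, how high is each barrier, and do the two orientations on one double bond differ at all?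

Let us follow each path to its transition state, with one convention along the way: bond orders are Wiberg bond orders in the IAO basis and charges are IAO charges, at B3LYP-D3(BJ)/def2-SVP. We take the paths in the order used above. The two forming bonds have made 32% of their change in bond order on average at the transition state of path 2, and the structure has a synchronicity of 0.91 at the transition state of path 2. Next, the two forming bonds have made 29% of their change in bond order on average at the transition state of path 4, and the structure has a synchronicity of 0.72 at the transition state of path 4. Which new bond has come further here? At the transition state of path 4, O8-C1 is less advanced than C2-C3. Then the two forming bonds have made 31% of their change in bond order on average at the transition state of path 1, beside a synchronicity of 0.88 at the transition state of path 1. Finally, the two forming bonds have made 34% of their change in bond order on average at the transition state of path 3, beside a synchronicity of 0.96 at the transition state of path 3. Where do these structures stand on the way from reactants to products? The transition state is early in all four paths.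

Now for the heights. What follows is electronic energy at ωB97M-V/def2-TZVP on geometries from B3LYP-D3(BJ)/def2-SVP in the gas phase wherever nothing else is named, with each barrier counted from the separated molecules. Path 2 has a 6.3 kcal/mol barrier in electronic energy above the separated molecules at ωB97M-V/def2-TZVP//B3LYP-D3(BJ)/def2-SVP in the gas phase on path 2. Path 4 has a 7.8 kcal/mol barrier in electronic energy above the separated molecules at ωB97M-V/def2-TZVP//B3LYP-D3(BJ)/def2-SVP in the gas phase on path 4. Path 1 has a 6.9 kcal/mol barrier in electronic energy above the separated molecules at ωB97M-V/def2-TZVP//B3LYP-D3(BJ)/def2-SVP in the gas phase on path 1. Path 3 has an 8.6 kcal/mol barrier in electronic energy above the separated molecules at ωB97M-V/def2-TZVP//B3LYP-D3(BJ)/def2-SVP in the gas phase on path 3. The four together span a range of 2.3 kcal/mol between the lowest and the highest value of the barrier in electronic energy above the separated molecules at ωB97M-V/def2-TZVP//B3LYP-D3(BJ)/def2-SVP in the gas phase in the series.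

Take the two orientations on the double bond without bromine: the barrier in electronic energy above the separated molecules at ωB97M-V/def2-TZVP//B3LYP-D3(BJ)/def2-SVP in the gas phase of path 2 and that of path 1 lie 0.6 kcal/mol apart, which counts as about the same. For this pair, path 2 and path 1 lie too close to name a winner. Now set the other two paths beside path 2. From path 4 to path 2 the barrier in electronic energy above the separated molecules at ωB97M-V/def2-TZVP//B3LYP-D3(BJ)/def2-SVP in the gas phase goes down by 1.5 kcal/mol, from 7.8 kcal/mol to 6.3 kcal/mol. From path 2 to path 3 the barrier in electronic energy above the separated molecules at ωB97M-V/def2-TZVP//B3LYP-D3(BJ)/def2-SVP in the gas phase goes up by 2.3 kcal/mol, from 6.3 kcal/mol to 8.6 kcal/mol. And path 4 beside path 1? The barrier in electronic energy above the separated molecules at ωB97M-V/def2-TZVP//B3LYP-D3(BJ)/def2-SVP in the gas phase on path 1, 6.9 kcal/mol, and that on path 4, 7.8 kcal/mol, are about the same.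

What do the two ring carbons carry at these saddle points? For the path in the order above, we find -0.20 e on C10 at the transition state of path 2 and -0.13 e on C6. Next stand -0.20 e on C3 at the transition state of path 4 and -0.08 e on C1. Then come -0.20 e on C6 at the transition state of path 1 and -0.13 e on C10. The set closes with -0.13 e on C1 at the transition state of path 3 and -0.12 e on C3.

What about the products themselves? Here the calculation lists them in rising order of the reaction energy in electronic energy between the separate, relaxed molecules of the two sides at ωB97M-V/def2-TZVP//B3LYP-D3(BJ)/def2-SVP in the gas phase: path 4, -43.9 kcal/mol; path 1, -41.9 kcal/mol, and path 2, -41.6 kcal/mol, about the same; path 3, -39.9 kcal/mol.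

Does the reaction energy go along with the barrier here?

Among the four paths, in two of the three pairs that differ in both, the lower barrier in electronic energy above the separated molecules at ωB97M-V/def2-TZVP//B3LYP-D3(BJ)/def2-SVP in the gas phase goes with the lower reaction energy between the separate, relaxed molecules of the two sides, in the other one with the higher: the two do not go one way together.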